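In which of its two orientations does nitrous oxide, `[N-]=[N+]=O`, add to the alkene `CC(C)=CCC(C)C` with the lower barrier, and what sets the two transition states apart?

The labelled partners are `[N-:7]=[N+:9]=[O:1]` and `CC(C)C[CH:8]=[C:5](C)C`. The dipole has a formally positive central nitrogen, N9, flanked by O1 and by N7, which bears the formal negative charge; neither end carries a substituent. In the alkene, C5 bears two methyl groups and no hydrogen, while C8 bears one hydrogen and the isobutyl chain. The two ends of the dipole differ and the two alkene carbons differ, so two pairings exist.

One pairing is `[N-:7]=[N+:9]=[O:1].CC(C)C[CH:8]=[C:5](C)C>>CC(C)C[C@@H:8]1[N:7]=[N:9][O:1][C:5]1(C)C`. Here O1-C5 forms and N7-C8 forms, giving `CC(C)C[C@@H]1N=NOC1(C)C`; this is the methyl-bearing carbon at oxygen path. The other pairing is `[N-:7]=[N+:9]=[O:1].CC(C)C[CH:8]=[C:5](C)C>>CC(C)C[C@@H:8]1[O:1][N:9]=[N:7][C:5]1(C)C`. Here O1-C8 forms and N7-C5 forms, giving `CC(C)C[C@@H:8]1[O:1][N:9]=[N:7][C:5]1(C)C`; this is the methyl-bearing carbon at nitrogen path. Each product holds a ring of five atoms made of O1, N9, N7, C5 and C8. On both paths C5-C8 drops to a single bond, and so does O1-N9.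

The forecaster reasoned that the alkene would be the electron-rich partner. It reasoned that the empty orbital of the dipole would have its larger lobe on N7. It reasoned that the two methyl groups would leave the larger coefficient of the occupied alkene orbital on C8. It judged that the isobutyl group would be too weak a donor to overturn that preference. It reasoned that matching large lobe to large lobe would join N7 to C8 and O1 to C5. The forecaster expected that the methyl-bearing carbon at oxygen path would have the lower barrier. It expected a clear gap between the two barriers.

The level is ωB97M-V/def2-TZVP//B3LYP-D3(BJ)/def2-SVP in the gas phase, the energies are given in electronic energy and a barrier is counted from the separated molecules, unless something else is named. As for the order of the two barriers, the blind forecast that the methyl-bearing carbon at oxygen path would have the lower barrier holds: the barrier in electronic energy above the separated molecules at ωB97M-V/def2-TZVP//B3LYP-D3(BJ)/def2-SVP in the gas phase on the methyl-bearing carbon at nitrogen path, 28.9 kcal/mol, is higher than that on the methyl-bearing carbon at oxygen path, 27.8 kcal/mol. The size of the separation is the other point: the blind forecast of 3.0 kcal/mol for the gap by which the methyl-bearing carbon at oxygen path would lie below the other, both barriers taken in electronic energy above the separated molecules at ωB97M-V/def2-TZVP//B3LYP-D3(BJ)/def2-SVP in the gas phase, came out 1.9 kcal/mol too large, which counts as a hit.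

Next, each path is followed to its transition state. By bond order is meant the Wiberg bond order in the IAO basis, by charge the IAO charge, at B3LYP-D3(BJ)/def2-SVP. O1-C5 has covered 32% of the way to its product bond order at the transition state of the methyl-bearing carbon at oxygen path, and N7-C8 has covered 45% of the way to its product bond order. In the rival orientation, O1-C8 has covered 35% of the way to its product bond order at the transition state of the methyl-bearing carbon at nitrogen path, and N7-C5 has covered 44% of the way to its product bond order. On the position of these saddle points along the paths, the transition state is early in both paths.

Between the two orientations, the methyl-bearing carbon at oxygen path is favoured over the methyl-bearing carbon at nitrogen path, of the paths computed. On the barriers themselves, the barrier in electronic energy above the separated molecules at ωB97M-V/def2-TZVP//B3LYP-D3(BJ)/def2-SVP in the gas phase of the methyl-bearing carbon at nitrogen path lies 1.1 kcal/mol above that of the methyl-bearing carbon at oxygen path.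

What distinguishes the two saddle points is then the next question. The two alkene carbons carry a charge of 0.10 e on C5 at the transition state of the methyl-bearing carbon at oxygen path and a charge of -0.12 e on C8. In the rival orientation they carry a charge of 0.04 e on C5 at the transition state of the methyl-bearing carbon at nitrogen path and a charge of -0.06 e on C8. At the ends of the dipole, the two paths are about the same in the charge on O1 and the charge on N7, all at the transition state.

The products come next: the reaction energy in electronic energy between the separate, relaxed molecules of the two sides at ωB97M-V/def2-TZVP//B3LYP-D3(BJ)/def2-SVP in the gas phase on the methyl-bearing carbon at oxygen path, -14.7 kcal/mol, and that on the methyl-bearing carbon at nitrogen path, -13.8 kcal/mol, are about the same. Finally, the barrier in electronic energy above the separated molecules at B3LYP-D3(BJ)/def2-SVP in the gas phase on the methyl-bearing carbon at oxygen path, 22.3 kcal/mol, is lower than that on the methyl-bearing carbon at nitrogen path, 23.6 kcal/mol.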